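Exam question: for the step `CC(C)[c:9]1[cH:11][cH:7][cH:12][c:5]([O:4][CH2:8][CH:1]=[CH2:13])[cH:6]1>>CC(C)[C:9]1=[CH:11][CH:7]=[CH:12][C:5](=[O:4])[C@@H:6]1[CH2:13][CH:1]=[CH2:8]`, where does the transition state lie on the path, and do the bonds that change do so together or one after the other?

The answer starts from the drawing. The ring carbon C5 carries the oxygen O4, and O4 carries the methylene carbon C8. C8 is bonded to C1, and C1 is double-bonded to the methylene end C13, so the chain on O4 ends in a carbon-carbon double bond. C5 has two ring neighbours, C6 and C12. C6 carries a hydrogen and stands next to C9, and C9 carries the isopropyl group. On the right of the arrow, C13 is bonded to C6, and C6 keeps its hydrogen and now has four single bonds. So C6-C13 forms and O4-C8 breaks. C5-O4 rises to a double bond, and C8-C1 rises to a double bond, while C1-C13 drops to a single bond. Inside the ring, C6-C5 and C9-C6 drop to single bonds, C5-C12 and C7-C11 drop to single bonds too, and C12-C7 and C11-C9 rise to double bonds.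

The step drawn here, read from left to right, is a Claisen-type [3,3]-sigmatropic rearrangement of an allyl vinyl or allyl aryl ether, sulfide or amine.

For the changes in the bonds, bond orders are Wiberg bond orders in the IAO basis. As for the energies, unless something else is named, an energy here is an electronic energy at B3LYP-D3(BJ)/def2-SVP in the gas phase and a barrier is counted from the minimum at the reactant end of the path.

The bonds to look at are C6-C13 and O4-C8: the point at 25% of the stretch of the path in which the bonds change has an electronic energy at B3LYP-D3(BJ)/def2-SVP in the gas phase of 25.0 kcal/mol above the minimum at the reactant end of the path, with 2.45 Å for C6-C13 (bond order 0.12), 1.76 Å for O4-C8 (0.68).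

Where does the transition state lie? The transition state is reached at 53% of the stretch of the path in which the bonds change. At that saddle point the six atoms O4, C5, C6, C13, C1 and C8 lie roughly as in the chair form of cyclohexane.

How high does the energy stand at the transition state? The calculation gives a barrier that comes to 33.3 kcal/mol above the minimum at the reactant end of the path, in electronic energy at B3LYP-D3(BJ)/def2-SVP in the gas phase. Beside it stands a barrier that comes to 39.0 kcal/mol above the minimum at the reactant end of the path, in electronic energy at ωB97M-V/def2-TZVP//B3LYP-D3(BJ)/def2-SVP in the gas phase.

How far has the pair of bonds moved by the transition state? The two forming and breaking bonds have made 54% of their change in bond order at the transition state, on average: by that measure (under 40% early, over 60% late) it is central; where it lies on the way, in per cent of the stretch, is another measure. Which of the two bonds has come further there? At the transition state, C6-C13 is less advanced than O4-C8.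

And do O4-C8 and C6-C13 change together or one after the other? Along the path O4-C8 changes before C6-C13. Where does each of the two bonds reach the middle of its change? O4-C8 reaches half of its change at 40% of the stretch of the path in which the bonds change, and C6-C13 reaches half of its change at 61% of that stretch. Along the path the bonds change in one stage.

Turn once more to C6-C13 and O4-C8: the point at 77% of the stretch of the path in which the bonds change has an electronic energy at B3LYP-D3(BJ)/def2-SVP in the gas phase of 28.0 kcal/mol above the minimum at the reactant end of the path, with 1.92 Å for C6-C13 (bond order 0.67), 2.33 Å for O4-C8 (0.11). From the point at 77% of that stretch the energy has 17.2 kcal/mol yet to fall to the minimum at the product end of the path. The calculation gives a reaction energy of 10.8 kcal/mol between the minima at the two ends of the path, in electronic energy at B3LYP-D3(BJ)/def2-SVP in the gas phase.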